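`C[Si](C)(C)O[C@@H:1]([CH2:5][CH:8]=[CH2:3])[CH:2]=[CH2:6]`

Student: How high is the barrier of this rearrangement, and how much does the number move when the level of theory changes?

Tutor: Look at the six atoms in which the bonds change, taken in ring order: C1, C2, C6, C3, C8, C5. In the reactant `C[Si](C)(C)O[C@@H:1]([CH2:5][CH:8]=[CH2:3])[CH:2]=[CH2:6]` they make an open chain. C1 carries the silyloxy group and is bonded to the vinyl carbon C2 and to the methylene carbon C5. C2 is doubly bonded to the terminal C6. On the other arm C5 is joined to C8, and C8 is doubly bonded to the terminal C3. The two chain ends are C6 and C3.

Now read the product `C[Si](C)(C)O/[CH:1]=[CH:2]/[CH2:6][CH2:3][CH:8]=[CH2:5]`. C3-C6 forms, and C5-C1 breaks. C1-C2 rises to a double bond, while C2-C6 drops to a single bond. C8-C5 rises to a double bond, and C3-C8 drops to a single bond. The oxygen stays on C1, now an alkene carbon. At the saddle point the reacting atoms form a ring of six, and its shape is a chair.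

What does the climb to that chair cost, and what does each level say about it? The saddle point and the minima on both sides were optimised at B3LYP-D3(BJ)/def2-SVP; every other level is a single point on those structures. A convention is needed here: barriers are counted from the reactant at its lowest located minimum; unless something else is named they are given in electronic energy, in the gas phase, at B3LYP-D3(BJ)/def2-SVP.

For the geometry's own level the calculation gives a barrier of 32.5 kcal/mol in electronic energy above the reactant at its lowest located minimum at B3LYP-D3(BJ)/def2-SVP in the gas phase. With the next level it gives a barrier of 36.8 kcal/mol in electronic energy above the reactant at its lowest located minimum at M06-2X/6-31G(d)//B3LYP-D3(BJ)/def2-SVP in the gas phase. With the third it gives a barrier of 33.9 kcal/mol in electronic energy above the reactant at its lowest located minimum at PBE0-D3(BJ)/def2-SVP//B3LYP-D3(BJ)/def2-SVP in the gas phase.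

How do the two sides of the step compare in energy? The geometry's own level yields a reaction energy in electronic energy between the separate, relaxed molecules of the two sides at B3LYP-D3(BJ)/def2-SVP in the gas phase that comes to -2.6 kcal/mol. The second level yields a reaction energy in electronic energy between the separate, relaxed molecules of the two sides at M06-2X/6-31G(d)//B3LYP-D3(BJ)/def2-SVP in the gas phase that comes to -1.8 kcal/mol. The third yields a reaction energy in electronic energy between the separate, relaxed molecules of the two sides at PBE0-D3(BJ)/def2-SVP//B3LYP-D3(BJ)/def2-SVP in the gas phase that comes to -3.4 kcal/mol.

Now the shifts of the barrier, in the same order of levels. According to the calculation, going from B3LYP-D3(BJ)/def2-SVP to M06-2X/6-31G(d)//B3LYP-D3(BJ)/def2-SVP, in electronic energy in the gas phase, raises the barrier, counted from the reactant at its lowest located minimum, by 4.3 kcal/mol. Likewise, going from B3LYP-D3(BJ)/def2-SVP to PBE0-D3(BJ)/def2-SVP//B3LYP-D3(BJ)/def2-SVP, in electronic energy in the gas phase, raises the barrier, counted from the reactant at its lowest located minimum, by 1.4 kcal/mol.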